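`CC(=O)OC[C@:5]1([F:7])[N:4]=[N:3]1>>CC(=O)OC[C:5][F:7].[N:4]#[N:3]`

`N#CC[C@:5]1([F:7])[N:4]=[N:3]1>>N#CC[C:5][F:7].[N:4]#[N:3]`

The two reactions drawn here belong to one class: read from left to right, each is a loss of dinitrogen from a diazirine to a carbene.

The part that stays put in both reactions is the ring: each starting molecule is a diazirine, a three-membered ring of one carbon and two nitrogens. The ring carbon is C5; it is bonded to N3 and N4, and those two nitrogens share a double bond. C5 also carries F7 and a methylene carbon outside the ring. In both the acetoxy member and the cyano member, C5-N4 and C5-N3 break. The two nitrogens leave as dinitrogen, and C5 is left as a carbene carbon holding F7 and the methylene carbon. The one group that changes hangs on that methylene carbon: an acetoxy group, attached through its ester oxygen, in the acetoxy member, and a cyano group, attached through its carbon, in the cyano member. Either way the group stands one carbon away from C5, on no atom that loses a bond.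

A gap is called only where it is larger than 1.0 kcal/mol; a barrier means, for both members, the height above the reactant at its lowest located minimum; the geometries come from B3LYP-D3(BJ)/def2-SVP for both levels; the kind of energy and the medium stay the same throughout: electronic energy, in the gas phase.

The barriers at B3LYP/def2-SVP are 34.7 kcal/mol for the acetoxy member and 36.6 kcal/mol for the cyano member, a gap of 1.9 kcal/mol with the acetoxy member as the lower.

At B3LYP-D3(BJ)/def2-SVP the barrier is 34.4 kcal/mol for the acetoxy member and 36.3 kcal/mol for the cyano member; between the two lies a gap of 1.9 kcal/mol, the acetoxy member being the lower.

From B3LYP/def2-SVP to B3LYP-D3(BJ)/def2-SVP the acetoxy member's barrier moves by -0.3 kcal/mol and the cyano member's by -0.3 kcal/mol; the gap, the cyano member's barrier less the acetoxy member's, stays at +1.9 kcal/mol: unchanged to the tenth.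

Taking the counted pairs of the class together, 102 pairs of 78 reactions, the sizes of the moves have these medians: 0.5 kcal/mol for a barrier, 0.4 kcal/mol for a gap; for eight of ten gaps the move is 0.7 kcal/mol or less; among the 61 pairs with a called gap at B3LYP/def2-SVP the order is the same at B3LYP-D3(BJ)/def2-SVP for 55, the other way round for none and too close to call for 6; this pair is one of those counted.

Where a further pair of the class comes in, the gap at B3LYP/def2-SVP carries over to B3LYP-D3(BJ)/def2-SVP as it is, within 0.7 kcal/mol in eight cases of ten; a barrier by itself moves by 0.5 kcal/mol in the median, more than a gap (0.4 kcal/mol) but less than twice as far; what is counted is what the change of level does to a pair's gap, not the error of either level.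

This pair's own move of the gap, 0.0 kcal/mol, lies within the 0.7 kcal/mol that covers eight cases of ten; the pair's order holds: the acetoxy member has the lower barrier at B3LYP/def2-SVP and at B3LYP-D3(BJ)/def2-SVP.

How often such an estimate holds was counted on some computed cases of the class; for further cases it may hold less often.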